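I start with what is drawn. The first molecule is `O=C1CC[N+:6](=[CH2:1])[N-:7]1`. Its ring has five atoms, two of them nitrogens side by side. N6 carries a formal plus charge and a double bond out of the ring to the methylene carbon C1. N7 carries a formal minus charge and sits next to the ring carbonyl. The second molecule is `CN(C)C(=O)C[C:4]#[CH:2]`. Its triple bond joins C2, which bears one hydrogen, to C4, which bears a methylene group. That methylene carries the dimethylamide group. I note the contrast: one alkyne carbon is terminal and the other is substituted.

C1 and N7 are the two ends that must bond. I see two ways to join them to C2 and C4. On the substituted carbon at nitrogen path, C1-C2 forms and N7-C4 forms: `O=C1CC[N+:6](=[CH2:1])[N-:7]1.CN(C)C(=O)C[C:4]#[CH:2]>>CN(C)C(=O)C[C:4]1=[CH:2][CH2:1][N:6]2CCC(=O)[N:7]21`. On the substituted carbon at carbon path, C1-C4 forms and N7-C2 forms: `O=C1CC[N+:6](=[CH2:1])[N-:7]1.CN(C)C(=O)C[C:4]#[CH:2]>>CN(C)C(=O)C[C:4]1=[CH:2][N:7]2C(=O)CC[N:6]2[CH2:1]1`. In both, C1-N6 drops to a single bond and C2-C4 drops to a double bond. So the fork comes down to one thing: which alkyne carbon meets C1.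

What would a blind forecaster say? The forecaster reasoned that C1 was the dominant centre of the first molecule. The forecaster argued that N7 would be a weak and passive terminus because its negative charge would drain into the ring carbonyl. The forecaster reasoned that the alkyne would have its larger frontier coefficients at C2. It reasoned that matching these centres would pair C1 with C2 and leave N7 to close onto C4. The forecaster expected that the substituted carbon at nitrogen path would have the lower barrier. The forecaster reasoned that the alkyne was not strongly polarized and that the gap should stay limited.

Now the energies. Energies are given in electronic energy at ωB97M-V/def2-TZVP//B3LYP-D3(BJ)/def2-SVP in the gas phase and a barrier is counted from the separated molecules, unless something else is named. On the ordering of the two paths: the blind forecast that the substituted carbon at nitrogen path would have the lower barrier holds: the barrier in electronic energy above the separated molecules at ωB97M-V/def2-TZVP//B3LYP-D3(BJ)/def2-SVP in the gas phase on the substituted carbon at nitrogen path, 2.2 kcal/mol, is lower than that on the substituted carbon at carbon path, 8.1 kcal/mol. The blind forecast of 2.5 kcal/mol for the gap by which the substituted carbon at nitrogen path would lie below the other, both barriers taken in electronic energy above the separated molecules at ωB97M-V/def2-TZVP//B3LYP-D3(BJ)/def2-SVP in the gas phase, came out 3.4 kcal/mol too small.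

I set the two paths side by side. The substituted carbon at nitrogen path is favoured over the substituted carbon at carbon path, of the paths computed. In the calculation, the barrier in electronic energy above the separated molecules at ωB97M-V/def2-TZVP//B3LYP-D3(BJ)/def2-SVP in the gas phase of the substituted carbon at nitrogen path lies 5.9 kcal/mol below that of the substituted carbon at carbon path.

Next I go to the transition states. Charges are IAO charges and bond orders are Wiberg bond orders in the IAO basis, at B3LYP-D3(BJ)/def2-SVP. I ask where each one stands on its path. The computed structures place them clearly: the transition state is early in both paths. The two paths are about the same in the mean share of their change in bond order that the two forming bonds have made and the charge on C1, all at the transition state.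

So I turn to what differs. I take the balance between the two new bonds. The synchronicity at the transition state of the substituted carbon at nitrogen path, 0.69, is smaller than that at the transition state of the substituted carbon at carbon path, 0.91. On the substituted carbon at nitrogen path I look at the pair C1-C2 and N7-C4. At the transition state of the substituted carbon at nitrogen path, N7-C4 is less advanced than C1-C2.

Now the charges, beginning at the nitrogen end. The charge on N7 at the transition state of the substituted carbon at nitrogen path, -0.32 e, is more negative than that at the transition state of the substituted carbon at carbon path, -0.28 e. Then I read the two alkyne carbons. The substituted carbon at nitrogen path has C2 with a charge of -0.25 e at the transition state of the substituted carbon at nitrogen path and C4 with a charge of 0.04 e. The substituted carbon at carbon path has C4 with a charge of -0.10 e at the transition state of the substituted carbon at carbon path and C2 with a charge of -0.18 e.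

What about the products? The reaction energy in electronic energy between the separate, relaxed molecules of the two sides at ωB97M-V/def2-TZVP//B3LYP-D3(BJ)/def2-SVP in the gas phase on the substituted carbon at carbon path, -59.7 kcal/mol, is higher than that on the substituted carbon at nitrogen path, -62.3 kcal/mol.

One check on the barriers remains. The barrier in electronic energy above the separated molecules at B3LYP-D3(BJ)/def2-SVP in the gas phase on the substituted carbon at carbon path, 3.6 kcal/mol, is higher than that on the substituted carbon at nitrogen path, -3.5 kcal/mol.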